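`[N-:2]=[N+:9]=[O:6].CCO[C:3](C)=[CH2:7]`

Keep your eye on a ring of five atoms, the reacting atoms at the saddle point: N2, N9, O6, C3 and C7. You can read them off the reaction as drawn: `[N-:2]=[N+:9]=[O:6].CCO[C:3](C)=[CH2:7]>>CCO[C@:3]1(C)[O:6][N:9]=[N:2][CH2:7]1`. As drawn, from left to right, this step is a 1,3-dipolar cycloaddition of nitrous oxide to an alkene.

What do the structures tell you? On the left, O6 and N2 are the two end atoms of a three-atom chain, with N9 in the middle. C3 carries an ethoxy group and a methyl group, and C7 is the methylene end of the double bond. Two bonds form, O6-C3 and N2-C7. O6-N9 drops to a single bond, and C3-C7 drops to a single bond.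

Where was the saddle point found? It and the minima on both sides were optimised at B3LYP-D3(BJ)/def2-SVP, and every other level here is a single point on those geometries. Two questions are open. How high is the barrier at each level? And how far does the number differ from level to level?

Before we take an energy, note that what follows is electronic energy at B3LYP-D3(BJ)/def2-SVP in the gas phase, with each barrier counted from the separated molecules, wherever nothing else is named. On the geometry's own level, the calculation finds a barrier that comes to 23.2 kcal/mol above the separated molecules, in electronic energy at B3LYP-D3(BJ)/def2-SVP in the gas phase. Now take the level that differs from it in the basis set alone. Here you get a barrier that comes to 20.4 kcal/mol above the separated molecules, in electronic energy at B3LYP-D3(BJ)/6-31G(d)//B3LYP-D3(BJ)/def2-SVP in the gas phase. Then take the level that differs in both functional and basis set. For this step, the computed result is a barrier that comes to 32.5 kcal/mol above the separated molecules, in electronic energy at M06-2X/def2-TZVP//B3LYP-D3(BJ)/def2-SVP in the gas phase.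

What about the two ends of the step? The geometry's own level gives a -8.7 kcal/mol reaction energy between the separate, relaxed molecules of the two sides, in electronic energy at B3LYP-D3(BJ)/def2-SVP in the gas phase. The single point with the other basis set gives a -13.7 kcal/mol reaction energy between the separate, relaxed molecules of the two sides, in electronic energy at B3LYP-D3(BJ)/6-31G(d)//B3LYP-D3(BJ)/def2-SVP in the gas phase. The remaining single point gives a -11.5 kcal/mol reaction energy between the separate, relaxed molecules of the two sides, in electronic energy at M06-2X/def2-TZVP//B3LYP-D3(BJ)/def2-SVP in the gas phase.

Now return to the barrier and set each single point against the geometry's own level, in the same order. For the first of them, from B3LYP-D3(BJ)/def2-SVP to B3LYP-D3(BJ)/6-31G(d)//B3LYP-D3(BJ)/def2-SVP the barrier, counted from the separated molecules, falls by 2.8 kcal/mol; both barriers are in electronic energy in the gas phase. For the second, from B3LYP-D3(BJ)/def2-SVP to M06-2X/def2-TZVP//B3LYP-D3(BJ)/def2-SVP the barrier, counted from the separated molecules, rises by 9.3 kcal/mol; both barriers are in electronic energy in the gas phase.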